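`C(C)[N:5]1C[C@@H]2[C@](OC(=C([C@H]2c2ccc(C)cc2)C#N)N)(CC1)OC.C[CH2:9][Br:3]`

A: The bonds at stake are N5-C9 and C9-Br3, in `C(C)[N:5]1C[C@@H]2[C@](OC(=C([C@H]2c2ccc(C)cc2)C#N)N)(CC1)OC.C[CH2:9][Br:3]>>CC[N+:5]1(CC[C@@]2([C@@H](C1)[C@@H](C(C#N)=C(N)O2)c1ccc(C)cc1)OC)[CH2:9]C.[Br-:3]`. N5-C9 forms and C9-Br3 breaks.

B: Which atoms carry those bonds in the reactants?

A: The substrate has two fused six-membered rings, one holding a ring nitrogen and the other a ring oxygen. That nitrogen is N5, bonded to two ring carbons and an ethyl group. C9 is the methylene carbon of the bromoethane, bonded to Br3. In the products N5 carries a positive formal charge and has a second ethyl group, and bromide stands alone as an anion.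

In kind, the step is a substitution of halide by a tertiary amine.

B: How high is the barrier of this step? And which kind of energy, and which zero, does that figure belong to?

A: For the figures, gas-phase electronic energy is meant, counted from the isolated molecules, unless noted. The energies and structures were produced by the neural network potential OrbMol v2. The saddle point of this step has a barrier of 24.1 kcal/mol in electronic energy above the isolated molecules. The path started from a single starting conformer.

B: That is the bare electronic energy. What happens when we move to free energy?

A: The treatment of low modes after Grimme gives each vibration an entropy between that of a harmonic oscillator and that of a free rotor, nearer the rotor the softer the vibration, while zero-point energy and enthalpy stay harmonic. Free energy (298 K, 1 atm, Grimme's treatment of low modes) in place of electronic energy lifts the barrier counted from the separated molecules by 14.0 kcal/mol. The free-energy figure for the step is a barrier of 38.1 kcal/mol in free energy above the isolated molecules.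

B: Two partners meet here. Is there a second zero for the count?

A: There is, and the same saddle point then has a barrier of 28.2 kcal/mol in electronic energy above the complex of the two partners. Counting from the complex of both partners instead of the separate molecules puts 4.1 kcal/mol on the electronic barrier.

B: And in free energy, with that second zero?

A: There the step has a barrier of 30.6 kcal/mol in free energy above the complex of the two partners. The potential stands in for ωB97M-V/def2-TZVPD.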